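Starting at the reacting atoms of `O=[C:6]([CH:9]=[N+:7]=[N-:3])[CH2:4]c1ccoc1>>[N:3]#[N:7].O=[C:6]=[CH:9][CH2:4]c1ccoc1`: C6 is a ketone carbon, bonded to C4, a methylene that carries the furan ring, and to C9, a carbon with one hydrogen that carries the diazo unit of N7 and N3.

The step drawn here, read from left to right, is a Wolff rearrangement.

The left side is a single molecule, `[N-:3]=[N+:7]=[CH:9][C:6](=O)[CH2:4]c1ccoc1`, with formal charges inside the diazo unit: plus on N7, minus on N3. The right side is two molecules: dinitrogen, `[N:3]#[N:7]`, and the ketene `O=[C:6]=[CH:9][CH2:4]c1ccoc1`, both drawn free of formal charges. One bond is new on the product side, C4-C9. Two are gone: C4-C6 and C9-N7. C6-C9 rises to a double bond, which gives C6 two double bonds, one to its oxygen and one to C9. N7-N3, drawn double on the left, is the triple bond of dinitrogen on the right, a molecule apart from the carbon framework. On the left, C9 is a branch off C6; on the right, the chain runs unbranched from the oxygen through C6 and C9 to C4 and on to the ring.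

The two reaction energies told here are taken between the separate, relaxed molecules of the two sides, as the product side's energy less the reactant side's; geometries, harmonic frequencies and energies are all computed at B3LYP-D3(BJ)/def2-SVP in the gas phase; the class is one in which one molecule becomes two. A correction of -2.8 kcal/mol leads from this step's reaction energy of -20.9 kcal/mol in electronic energy to -23.7 kcal/mol with zero-point energy. The correction is a change in zero-point energy, the energy that every vibration keeps even at absolute zero: where one molecule splits, some of its vibrations turn into translation and rotation of the two parts, which takes from the product side's zero-point energy. Over 8,144 computed steps of every class in which one molecule becomes two (up to 24 non-hydrogen atoms), around a median of -3.8 kcal/mol, four in five of the corrections lie from -5.0 kcal/mol to -2.4 kcal/mol; for a step whose class is not counted, that gives: electronic reaction energy less 3.8 kcal/mol, margin 1.4 kcal/mol. Counting this class alone, 110 steps give a median correction of -2.9 kcal/mol, four in five between -3.0 kcal/mol and -2.7 kcal/mol; the step told here stands inside that range. The reaction energy with zero-point energy of a further step of this class is estimated by its electronic reaction energy less 2.9 kcal/mol, the margin being 0.2 kcal/mol (how far that range reaches from its median); it is the correction's spread that the margin measures: how accurate the reaction energy is at this level is another matter. Worked on this step, the rule by the count of molecules gives -24.7 kcal/mol; computed: -23.7 kcal/mol; 1.0 kcal/mol apart, inside the count's margin of 1.4 kcal/mol. The class's rule, worked likewise: -20.9 kcal/mol less 2.9 kcal/mol gives -23.8 kcal/mol, 0.1 kcal/mol from the computed -23.7 kcal/mol, inside the class's margin of 0.2 kcal/mol; the nearer estimate is the class's. This step's electronic reaction energy is better taken from ωB97M-V/def2-TZVP, which on the same geometries gives -32.1 kcal/mol.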